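`COc1cccc(-c2cc[c:7]([N:2]=[N+:1]=[N-:5])[n:9]c2)c1`

An azido group sits on C7 of a pyridine ring, and the ring nitrogen N9 stands directly next to C7: `COc1cccc(-c2cc[c:7]([N:2]=[N+:1]=[N-:5])[n:9]c2)c1>>COc1cccc(-c2cc[c:7]3[n:2][n:1][n:5][n:9]3c2)c1`. The step drawn here, read from left to right, is an azide-tetrazole ring closure. The reactant is a pyridine with two substituents: the azido group on C7 and a meta-methoxyphenyl group on the ring carbon para to C7. Within the azido group, N2 is the atom bonded to C7, N1 is the middle atom with a formal positive charge, and N5 is the terminal atom with a formal negative charge. N9 is bonded to C7 and to a ring carbon that bears hydrogen. The new bond is N9-N5, which joins the terminal nitrogen of the azide to the pyridine nitrogen. N9 then has three bonds, to C7, to N5 and to that ring carbon, and the product as drawn carries no formal charges. C7-N2, a single bond in the azide as drawn, gains double-bond character. N1-N5, drawn double in the azide, becomes a ring bond of the tetrazole. The product is a five-membered tetrazole ring fused to the six-membered pyridine ring, with the atoms of the tetrazole running C7, N2, N1, N5, N9, and with C7 and N9 shared by the two rings. As its zero a barrier has the reactant at its lowest located minimum; the barriers told here are electronic energies, all at B3LYP-D3(BJ)/def2-SVP; a solvent model enters by single points alone, on the geometries optimised in the gas phase. This step has a barrier of 20.6 kcal/mol in the gas phase and one of 19.9 kcal/mol in a conductor-like polarizable continuum model of toluene: the change of medium shifts the barrier by -0.7 kcal/mol. In the class as counted, 414 steps, the same change of medium shifts the barrier by -0.6 kcal/mol in the median, and by -0.9 kcal/mol to -0.2 kcal/mol in eight of ten; this step, itself counted, lies within that span. Turning to a further step of this class, take 0.6 kcal/mol off the value in the gas phase, and the result estimates that step's barrier in the conductor-like model of toluene, in most cases within 0.4 kcal/mol, the farthest that the span runs from its median; the margin is on the shift alone, not on how true the continuum model is; the margin of this class is larger than half of its median shift (0.4 kcal/mol against 0.6 kcal/mol): in eight of ten counted steps the barrier shifts the same way, by -0.9 kcal/mol at one end and -0.2 kcal/mol at the other. With this step's own numbers the rule reads 20.6 kcal/mol less 0.6 kcal/mol, or 20.0 kcal/mol; the calculation in the conductor-like model of toluene gives 19.9 kcal/mol; the two lie 0.1 kcal/mol apart, inside the margin; had nothing been taken off, 0.7 kcal/mol would lie between the two.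

How often such an estimate holds was counted on some computed cases of the class; for further cases it may hold less often.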